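What happens to the bonds in `CCC[C@H:2]([CH3:1])[O:5][C:9](C)=[O:7]>>CCC[CH:2]=[CH2:1].C[C:9](=[O:5])[OH:7]`, and how high is the barrier of this step?

The ring of reacting atoms at the saddle point has six members: C1, C2, O5, C9, O7 and H1. As drawn, from left to right, this step is an ester pyrolysis (syn elimination of an acid from a carboxylic or carbonic ester).

Start from the reactant, `CCC[C@H:2]([CH3:1])[O:5][C:9](C)=[O:7]`, an acetate ester. It is a single molecule with one ester group. C2 carries the ester oxygen O5. It is a stereocentre as drawn, and it also bears one hydrogen, a propyl chain and C1. C1 is a methyl carbon with three hydrogens, and H1 is one of them. O5 joins C2 to the carbonyl carbon C9. C9 bears a methyl group and the carbonyl oxygen O7, which is doubly bonded to it and has no other partner.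

Now the changes. The C2-O5 bond breaks, and this parts the five-carbon chain from the acetate unit. The H1-C1 bond breaks as well. The H1-O7 bond forms, so the hydrogen from the methyl carbon ends up on the former carbonyl oxygen. C1-C2 rises to a double bond. O5-C9 rises to a double bond, and C9-O7 drops to a single bond. No bond changes in the propyl chain or in the methyl group on C9.

The new double bond of `[CH2:1]=[CH:2]CCC`, a terminal alkene, joins a methylene end, C1, to C2, which now bears its hydrogen and the propyl chain. In `C[C:9](=[O:5])[OH:7]`, acetic acid, O5 is the carbonyl oxygen and O7 is a hydroxyl oxygen bearing the former H1.

Counted from the reactant at its lowest located minimum; in this class one molecule passes through the saddle point; all at B3LYP-D3(BJ)/def2-SVP in the gas phase, the geometries and harmonic frequencies too. The energy that vibrations keep at absolute zero, the zero-point energy, differs between starting point and saddle point: that difference is added. A correction of -4.6 kcal/mol leads from 46.4 kcal/mol in electronic energy to 41.8 kcal/mol with zero-point energy. 208 reactions of the class are counted: their median correction is -4.7 kcal/mol, and four of five run from -5.1 kcal/mol to -4.2 kcal/mol. Taking 4.7 kcal/mol off the electronic barrier of each of these reactions gave the one with zero-point energy to within 0.5 kcal/mol in at least four cases in five: the margin to keep. What the median correction gives here, 41.7 kcal/mol, misses the computed 41.8 kcal/mol by 0.1 kcal/mol: inside the margin.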